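Question: which bonds have to be made and broken between the labelled atoms of `N#CC[N:6]=[N+:1]=[N-:9].CC(=O)[C:3](C)=[CH2:5]>>CC(=O)[C@:3]1(C)[N:9]=[N:1][N:6](CC#N)[CH2:5]1`, and what does the calculation say of this step's barrier?

The step drawn here, read from left to right, is a 1,3-dipolar cycloaddition of an azide to an alkene.

Two bonds have to be made, N6-C5 and N9-C3. Of the bonds already present, N6-N1 drops to a single bond and C5-C3 drops to a single bond. Nothing has to be broken outright: every pair of atoms bonded in the reactants stays bonded in the product.

The azide `N#CC[N:6]=[N+:1]=[N-:9]` is a chain of three nitrogen atoms. N6 is the end that bears the cyanomethyl group, N1 is the middle atom with the formal positive charge, and N9 is the other end, with the formal negative charge and no substituent. The cyano group is separated from N6 by a methylene carbon, and its triple bond stands unchanged on both sides of the reaction.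

The alkene `[CH2:5]=[C:3](C)C(C)=O` has its double bond between C5 and C3. C5 is a methylene end with two hydrogens. C3 bears a methyl group and an acetyl group, and the carbonyl carbon of that acetyl group is joined directly to C3. As drawn, the substituted azide end N6 pairs with the methylene end C5, and the bare azide end N9 pairs with C3.

The product `CC(=O)[C@@:3]1(C)[CH2:5][N:6](CC#N)[N:1]=[N:9]1` has a new ring of five atoms: C3, N9, N1, N6 and C5. In it the formal charges are gone, a double bond joins N9 to N1, and C3 is a stereocentre bearing the methyl group, the acetyl group, N9 and C5.

Electronic energies in the gas phase, barriers from the separated molecules; both levels on geometries from B3LYP-D3(BJ)/def2-SVP.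

This step's barrier reads 10.8 kcal/mol at B3LYP-D3(BJ)/def2-SVP and 16.8 kcal/mol at ωB97M-V/def2-TZVP, a move by +6.0 kcal/mol.

Its class, 443 steps computed alike, has a median of +6.3 kcal/mol for that change, with eight of ten from +5.4 kcal/mol to +7.2 kcal/mol: this step lies inside that span.

A next step of this class computed alike: its barrier at B3LYP-D3(BJ)/def2-SVP plus the class's median, give or take 0.9 kcal/mol, is what to expect at ωB97M-V/def2-TZVP: it held in eight of ten or more of these steps.

Tried on this step: 17.1 kcal/mol expected, 16.8 kcal/mol found at ωB97M-V/def2-TZVP: off by 0.3 kcal/mol, inside the allowance.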